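Shown only `c1ccn(-c2ccc(cc2)C(F)(F)F)c1/[CH:5]=[N:4]/c1ccc(F)cc1.[CH:11](/[N:3]1CCC[C@H]1[C:7](=O)[OH:6])=[CH:9]\C>>c1c(-n2cccc2[C@@H:5]([NH:4]c2ccc(cc2)F)[C@H:9](C)/[CH:11]=[N+:3]2\CCC[C@H]2[C:7](=O)[O-:6])ccc(c1)C(F)(F)F`, the forecaster thought that protonation of N4 would make the imine carbon C5 receptive to attack.

The change drawn is an addition of a proline enamine to an imine.

The drawing can be read plainly. On the left, the imine has N4 joined to C5 by a double bond. N4 carries a fluorophenyl ring. C5 carries a pyrrole ring, and the nitrogen of that pyrrole bears an aryl ring with a trifluoromethyl group. The partner has a double bond between C9 and C11, with a methyl group on C9 and the proline nitrogen N3 on C11. The proline ring has five atoms, and its carboxylic acid holds H6 on O6. On the right, C5-C9 forms, N4-H6 forms and H6-O6 breaks. C11-C9 drops to a single bond, N3-C11 turns into a double bond, and N4-C5 turns into a single bond. The drawn product has a positive charge on N3 and a negative charge on O6.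

The forecaster judged the imine carbon only moderately electrophilic. It reasoned that the pyrrole ring would donate into C5, and that the trifluoromethyl aryl group would temper that donation only slightly. The enamine should be a good donor, and protonation of N4 during the attack should strongly activate the imine. The forecaster assumed that charge separation would cost energy, and that the proton shift would cancel much of it locally. The forecaster inferred a figure for the barrier from these points.

The proton should be in flight at the saddle point. The forecaster reasoned that the imine nitrogen was considerably more basic than a carbonyl oxygen. The developing iminium should pull the carboxylate toward ion pairing. The forecaster expected H6-O6 to be clearly stretched beyond its normal length. It guessed a distance for each of H6-O6 and N4-H6, with the proton slightly closer to O6.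

Coordinates and energies rest on a neural network potential, OrbMol v2. For the energies, gas-phase electronic energy is meant, counted from the complex of the two partners, except where stated.

The step needs a barrier of 15.7 kcal/mol. The blind guess of 13.0 kcal/mol for the barrier ended up 2.7 kcal/mol too low. The energy balance of the step comes to a reaction energy of -1.7 kcal/mol from one end of the path to the other. The barrier rests on a single initial conformer.

Now the structure at the transition state, beginning with the new carbon-carbon bond. The computation shows C5-C9 measuring 2.25 Å at the saddle, set against a C5-C9 distance of 1.57 Å at the product end of the path.

For the bonds around it, the Wiberg bond orders stem from GFN2-xTB. The saddle point shows a C5-C9 bond order of 0.28 at the saddle point and an N4-C5 bond order of 1.34. In the enamine part the optimised structure has a C11-C9 bond order of 1.43 and an N3-C11 bond order of 1.38. The carboxyl group there shows an O6-C7 bond order of 1.42.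

That leaves the proton. On the nitrogen side the saddle point has an N4-H6 bond order of 0.80. The geometry gives an N4-H6 separation of 1.05 Å in the transition structure, set against an N4-H6 distance of 1.02 Å at the path's product end. The blind forecast of 1.30 Å for N4-H6 at the saddle point was 0.25 Å too long.

On the oxygen side the reactant has H6-O6 at 0.99 Å in the path's first minimum. The saddle point has an H6-O6 bond order of 0.09 at the saddle and an H6-O6 distance of 1.65 Å at the saddle point. The forecast of 1.22 Å for H6-O6 was 0.43 Å too short. The potential imitates ωB97M-V/def2-TZVPD. To match DFT on steps of this kind, the energy of the saddle point was lowered by three tenths of a kcal/mol.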